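`C#C[C@@H:3](C)[O:2][CH:4]=O`

The bonds to make and break lie among the named atoms C3, O2, C4 and H3 of this reaction: `C#C[C@@H:3](C)[O:2][CH:4]=O>>C#C[C:3](C)=[O:2].O=[CH2:4]`. This step is classed by the bonds that change in it: a carbon-hydrogen bond forms, a carbon-hydrogen bond breaks, a carbon-oxygen bond breaks and a carbon-oxygen single bond becomes a double bond; the other members are steps that start from one molecule, taken from two public data sets and computed anew, that share this pattern. The sorting looks at the changing bonds and at which of them share an atom, at nothing beyond in the molecule; the members hold up to 9 non-hydrogen atoms.

The reactant is a formate ester, a single molecule. Its stereocentre C3 carries an ethynyl group, a methyl group, the hydrogen H3 and the ester oxygen O2. O2 joins C3 to the formyl carbon C4, which bears its own hydrogen and a double bond to the carbonyl oxygen; C4 has no bond to C3 or to H3 in the reactant. H3 has to pass from C3 to C4: C3-H3 breaks and C4-H3 forms. O2-C4 breaks in the same step, which parts the ester into two molecules, and C3-O2 rises to a double bond. At the saddle point the reacting atoms C3, O2, C4 and H3 form a ring of four atoms. One product is an ethynyl methyl ketone, where C3 now bears a double bond to O2 and is a stereocentre no longer. The other is formaldehyde, where C4 now bears two hydrogens, the former H3 among them.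

On geometries from B3LYP-D3(BJ)/def2-SVP throughout: electronic energies in the gas phase, with barriers from the minimum at the reactant end of the path. The barrier of this step: 76.7 kcal/mol at M06-2X/def2-TZVP; 75.2 kcal/mol at ωB97M-V/def2-TZVP; the move, -1.5 kcal/mol. That move has a median of -2.3 kcal/mol in its class (64 steps computed alike) and runs from -2.9 kcal/mol to -1.5 kcal/mol in eight of ten: this step lies at the upper edge of that span. Add the class's median to a barrier at M06-2X/def2-TZVP: in eight of ten or more of these steps the sum lay within 0.8 kcal/mol of the barrier at ωB97M-V/def2-TZVP; on a next step of the class allow for as much. This step's own barriers, 76.7 kcal/mol at M06-2X/def2-TZVP and 75.2 kcal/mol at ωB97M-V/def2-TZVP, differ by 1.5 kcal/mol; once the median is added the distance is 0.8 kcal/mol (the sum: 74.4 kcal/mol): within the allowance. The 64 steps counted include this step.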